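The bond that has to be broken in `C[C:3]1(C)[CH:8]=[C:5](c2ccncc2)[CH:6]=[CH:4][S:2]1>>C[C:3](C)=[CH:8]/[C:5](c1ccncc1)=[CH:6]\[CH:4]=[S:2]` is S2-C3. The step drawn here, read from left to right, is a six-electron ring opening of a 2H-thiopyran, in which the bond from sulfur to the saturated ring carbon breaks, to an open-chain thiocarbonyl compound with a cis middle double bond.

The reactant `C[C:3]1(C)[CH:8]=[C:5](c2ccncc2)[CH:6]=[CH:4][S:2]1` is a six-membered ring of S2, C3, C8, C5, C6 and C4, with sulfur as its one heteroatom. C3, the saturated ring carbon, bears two methyl groups and is bonded to S2 and C8. C8 and C5 are joined by a double bond, as are C6 and C4, and the single bond C5-C6 links these two double bonds. C5 bears a pyridine ring, attached through the carbon opposite its nitrogen, while C8, C6 and C4 bear one hydrogen each.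

In the product `C[C:3](C)=[CH:8]/[C:5](=[CH:6]\[CH:4]=[S:2])c1ccncc1` an open chain runs from C3 through C8, C5, C6 and C4 to S2. C3-C8 rises to a double bond, which makes C3 an alkene carbon bearing the two methyl groups. C5-C6 also rises to a double bond, and C8-C5 and C6-C4 each drop to a single bond. S2-C4 rises to a double bond, which leaves S2 bonded to C4 alone, as the sulfur of a thioaldehyde end.

Barriers from the reactant at its lowest located minimum, in electronic energy, in the gas phase, on geometries optimised at B3LYP-D3(BJ)/def2-SVP. From B3LYP-D3(BJ)/def2-SVP to ωB97M-V/def2-TZVP this step's barrier goes from 23.7 kcal/mol to 31.9 kcal/mol: by +8.2 kcal/mol. Of its class 290 steps are computed alike: for them that move has a median of +8.0 kcal/mol, and eight of ten lie between +7.2 kcal/mol and +8.5 kcal/mol: this step lies inside that span. The class's median added to the barrier at B3LYP-D3(BJ)/def2-SVP estimates the barrier at ωB97M-V/def2-TZVP for a next step computed alike, 0.8 kcal/mol being the allowance: in eight of ten cases or more a counted step stayed within the allowance. On this step itself the barrier at B3LYP-D3(BJ)/def2-SVP lies 8.2 kcal/mol from the one at ωB97M-V/def2-TZVP; the median added brings it to 31.7 kcal/mol, 0.2 kcal/mol away: within the allowance. This step belongs to the 290 steps counted.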